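The bonds to make and to lose can be read straight off the drawing: `COC/[CH:7]=[CH:2]/[CH:4]=[CH:8]/C.FC[CH:9]=[O:6]>>COC[C@H:7]1[CH:2]=[CH:4][C@@H:8](C)[C@@H:9](CF)[O:6]1`. C8-C9 and C7-O6 are the new bonds, and they tie the two molecules into one ring. C9-O6 drops to a single bond, C2-C7 drops to a single bond and C8-C4 drops to a single bond, while C4-C2 rises to a double bond. As drawn, from left to right, this step is a hetero-Diels-Alder reaction of a diene with a heterodienophile.

As for the substituents, C7 carries the methoxymethyl group, C8 carries the methyl group, and C9, the aldehyde carbon, carries the fluoromethyl group. In the product, C7, C2, C4, C8, C9 and O6 make up a six-membered ring with one oxygen in it.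

The saddle point was optimised at B3LYP-D3(BJ)/def2-SVP, and so were the minima on both sides. The transition state is endo, with the reacting atoms in a ring of six atoms. The other levels are single points on those same structures.

Anyone planning around this step wants a figure for the barrier. How high is it, and how far does the figure differ from one level to the next? And what does each level say about the reaction energy?

The setting, unless another is named: electronic energy, B3LYP-D3(BJ)/def2-SVP, the gas phase, with a barrier measured from the separated molecules. On the optimised structures, the calculation gives a barrier of 14.2 kcal/mol at B3LYP-D3(BJ)/def2-SVP in the gas phase, in electronic energy, above the separated molecules. With the structures left as they are, a single point yields a barrier of 19.7 kcal/mol at B3LYP-D3(BJ)/def2-TZVP//B3LYP-D3(BJ)/def2-SVP in the gas phase, in electronic energy, above the separated molecules. The third entry is a barrier of 17.2 kcal/mol at PBE0-D3(BJ)/def2-TZVP//B3LYP-D3(BJ)/def2-SVP in the gas phase, in electronic energy, above the separated molecules.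

Now the reaction energies, in the same order of levels. The geometry's own level returns a -28.2 kcal/mol reaction energy at B3LYP-D3(BJ)/def2-SVP in the gas phase, in electronic energy, between the separate, relaxed molecules of the two sides. The first single point returns a -20.1 kcal/mol reaction energy at B3LYP-D3(BJ)/def2-TZVP//B3LYP-D3(BJ)/def2-SVP in the gas phase, in electronic energy, between the separate, relaxed molecules of the two sides. The second single point returns a -29.4 kcal/mol reaction energy at PBE0-D3(BJ)/def2-TZVP//B3LYP-D3(BJ)/def2-SVP in the gas phase, in electronic energy, between the separate, relaxed molecules of the two sides.

Before quoting any barrier in a plan, I want the gaps between levels in plain figures. With B3LYP-D3(BJ)/def2-SVP as the reference, B3LYP-D3(BJ)/def2-TZVP//B3LYP-D3(BJ)/def2-SVP gives a barrier, counted from the separated molecules, that is 5.5 kcal/mol higher, in electronic energy in the gas phase. And for the other single point, with B3LYP-D3(BJ)/def2-SVP as the reference, PBE0-D3(BJ)/def2-TZVP//B3LYP-D3(BJ)/def2-SVP gives a barrier, counted from the separated molecules, that is 3.0 kcal/mol higher, in electronic energy in the gas phase.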